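Which bonds change in `C[C:5](=O)[N:1](C)/[CH:7]=[N:2]/c1ccccc1F>>C[C:5](=O)[N:2](c1ccccc1F)/[CH:7]=[N:1]/C`, and what does the calculation give for its barrier?

The bond to make is C5-N2, and the bond to break is C5-N1. The step drawn here, read from left to right, is a 1,3-shift of an acyl group between the two nitrogens of an amidine. C5 is the carbonyl carbon of an acetyl group: it bears a methyl group and a doubly bonded oxygen. In the reactant, its nitrogen partner is N1, which also bears a methyl group and is singly bonded to C7. C7 carries one hydrogen and is doubly bonded to N2. N2 bears a phenyl ring with a fluorine on the ring carbon next to the one attached to N2. In the step, C5 passes from N1 to N2. N1-C7 rises to a double bond, and C7-N2 drops to a single bond. In the product, N2 has three neighbours: C5, C7 and the ring carbon. N1 has two neighbours: C7 and its methyl carbon.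

Nothing was optimised in a solvent model: the gas-phase geometries are kept, and the energy in such a model is computed on them as they are; one level serves throughout, B3LYP-D3(BJ)/def2-SVP, and the energies are electronic; each barrier stands above the reactant at its lowest located minimum. This step has a barrier of 38.3 kcal/mol in the gas phase and one of 37.8 kcal/mol in a conductor-like polarizable continuum model of toluene; the shift with the change of medium is -0.5 kcal/mol. With 86 steps of this class counted, the median of the shifts is -1.1 kcal/mol, and -2.0 kcal/mol to -0.4 kcal/mol is the span of eight in ten; this step is one of the counted; it lies within that span. Should a further step of the class come up, the barrier in the gas phase less 1.1 kcal/mol serves as the estimate of the one in the conductor-like model of toluene; the margin on that is 0.9 kcal/mol, the farthest that the span runs from its median; that margin is on the change of medium alone; with 0.9 kcal/mol of margin on 1.1 kcal/mol, eight cases of ten share the sign of the shift, while its size runs from -2.0 kcal/mol to -0.4 kcal/mol. This step's barrier by the rule is 38.3 kcal/mol less 1.1 kcal/mol, which is 37.2 kcal/mol; the barrier computed in the conductor-like model of toluene is 37.8 kcal/mol, a distance of 0.6 kcal/mol, inside the margin; had nothing been taken off, only 0.5 kcal/mol would lie between the two: this step is served better without the rule.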